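Student: How close can one come to the barrier and the saddle-point geometry of this hydrogen loss just by looking at the structures?

The forecaster thought at once of a cyclopropane that opens while it gives up a hydrogen molecule. Let me lay the structures out before I retell the rest. The reactant is `C[C:7]1([CH3:5])C[C@@H:8]1[CH3:9]`, a three-membered ring in which C7 carries two methyl groups and C8 carries one. The products are `[CH2:9]=[CH:8]C[C:7](=[CH2:5])C` and `[H][H]`. Between the two drawings C8-C7 breaks, C9-H9 breaks and C5-H5 breaks, while H9-H5 forms. C9-C8 rises to a double bond, and C7-C5 rises to a double bond as well.

Now the reasoning from the structures alone. The forecaster reasoned that losing molecular hydrogen is costly, because methyl carbon-hydrogen bonds are strong and the new bond between the hydrogens should come in only late. It expected two things to reduce the cost. The forecaster thought that the ring bond to be given up is a weakened one, joining the two more substituted ring carbons. It also reasoned that both new double bonds would carry substituents. The forecaster concluded that the barrier should lie below that of a plain alkane dehydrogenation and should nonetheless be very high. On the geometry, the forecaster expected the ring bond to be stretched a long way, since opening the small ring should push it. The bond between the two hydrogens was expected to be only partly made and still longer than in a hydrogen molecule. With the breaking so advanced and the new double bonds largely there, the forecaster judged that the transition state would look like the products.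

The data set of Grambow, Pattanaik and Green gives the saddle point and the energies at B97-D3/def2-mSVP: electronic energies in the gas phase, each side as the set optimised it, the molecules of a side together as one complex. Ours, at B3LYP-D3(BJ)/def2-SVP on the set's geometries, are the bond orders (Wiberg, IAO basis), the IAO charges and any energy named at that level. The set checked that the motion of the imaginary mode fits the bonds that change, and it reports no path followed down from the saddle point.

Take the geometry before the energies. At the transition state the reacting atoms form a ring of six atoms. The ring bond is the natural place to begin. The optimised structures show C8-C7 at 1.52 Å in the reactant and C8-C7 at 2.14 Å at the transition state. On that distance: the forecast of 2.15 Å for C8-C7 is 0.01 Å longer than the calculated value and counts as a hit.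

Next, the pair of hydrogens. The calculation has H9-H5 at 0.91 Å, against H9-H5 at 0.75 Å in the products' complex. The blind forecast of 1.00 Å for H9-H5 at the transition state is 0.09 Å longer than the calculated value and counts as a hit.

The two carbon-hydrogen bonds complete the set of lengths. At the saddle point they stand as C9-H9 at 1.57 Å and C5-H5 at 1.51 Å.

How far has each bond come there? The bond orders speak to that: C8-C7 has made 67% of its change in bond order, and H9-H5 has made 54% of its change in bond order. For the three breaking bonds, C9-H9, C8-C7 and C5-H5 are about equally far along at the transition state. Over all four, the four forming and breaking bonds have made 62% of their change in bond order on average at the transition state, and the calculation adds a synchronicity of 0.96 at the transition state. The two bonds that gain double-bond character show a bond order of 1.55 for C9-C8 at the transition state and a bond order of 1.49 for C7-C5. As for the look of the saddle point, the blind forecast that the transition state would be late holds: the saddle point is late.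

Now the energies. The step comes with a 28.8 kcal/mol reaction energy. The way back has a 29.7 kcal/mol reverse barrier above the products' complex. In the forward direction the data set finds a 58.5 kcal/mol barrier above the reactant. Set beside that number, the blind forecast of 78.0 kcal/mol for the barrier lies 19.5 kcal/mol over the calculated value.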